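The question is how high the barrier stands and what the transition state looks like for the reaction `C[Si](C)(C)[C:3]#[N+:1][O-:9].Cl[CH:4]=[CH2:8]>>C[Si](C)(C)[C:3]1=[N:1][O:9][CH2:8][C@@H:4]1Cl`. The forecaster reasoned from the structures that the carbon-carbon contact would be the stronger and more covalent of the two new bonds. As drawn, from left to right, this step is a 1,3-dipolar cycloaddition of a nitrile oxide to an alkene. Partner A is `C[Si](C)(C)[C:3]#[N+:1][O-:9]`, which bears N1, C3 and O9, and partner B is `[CH2:8]=[CH:4]Cl`, which bears C4 and C8.

Partner A is a chain of C3, N1 and O9, with a triple bond between C3 and N1, a formal positive charge on N1 and a formal negative charge on O9. The trimethylsilyl group stands on C3. Partner B has the double bond C4-C8, with the chlorine on C4 and two hydrogens on C8. In the product C3 is bonded to C4 and O9 is bonded to C8, so a ring of five atoms closes, running C3, N1, O9, C8, C4. Two bonds form, C3-C4 and O9-C8, while C3-N1 drops to a double bond and C4-C8 drops to a single bond.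

The forecaster expected C3-C4 to be the shorter of the two forming bonds at the transition state. The trimethylsilyl group and the chlorine should push against each other, and that was expected to stretch C3-C4 somewhat. The oxygen-carbon contact was thought to be weak, and it would stay long. With both distances still long, the ring would be open at the transition state. The forecaster concluded that the transition state would be early. For the barrier, the forecaster reasoned that the silyl group would raise the orbital energies of the dipole. The chlorine should lower those of the alkene, and the forecaster judged that pairing a favourable match. The forecaster argued that the push between the two groups and the cost of bringing two molecules together would keep the barrier up.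

Now to the computed structures. The saddle point between the two ends has a single imaginary frequency of 490i cm-1, and the path runs in one stage. How far apart are the reacting atoms there? The optimised structure places C3-C4 at 2.12 Å at the transition state, and the forecast of 2.22 Å for C3-C4 came out 0.10 Å too long, which counts as a hit. On the oxygen side the same structure has O9-C8 at 2.18 Å. The forecast of 2.50 Å for O9-C8 came out 0.32 Å too long. In the finished ring the calculation has C3-C4 at 1.51 Å at the product end of the path and O9-C8 at 1.44 Å.

How far have the bonds come at the saddle point? Bond orders are Wiberg bond orders in the IAO basis and charges are IAO charges, at B3LYP-D3(BJ)/def2-SVP. The two new bonds appear as C3-C4 with a bond order of 0.38 at the transition state and O9-C8 with a bond order of 0.30. Among the bonds of the two partners, the structure has C3-N1 with a bond order of 2.09, C4-C8 with a bond order of 1.57 and N1-O9 with a bond order of 1.39. Set against the whole path, C3-C4 stands at 38% of its change in bond order, and O9-C8 stands at 32% of its change in bond order. The two forming bonds have made 35% of their change in bond order on average. As to the look of the transition state, the blind forecast that the transition state would be early holds: the transition state is early.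

That leaves the energies. What follows is free energy (low modes after Grimme, 1 M) at B3LYP-D3(BJ)/def2-TZVP on geometries from B3LYP-D3(BJ)/def2-SVP in the gas phase, with each barrier counted from the complex of the two partners, wherever nothing else is named. The work of bending each partner into its saddle-point shape is the item to look at here. The electronic distortion energy of partner B at B3LYP-D3(BJ)/def2-SVP in the gas phase, 7.9 kcal/mol, is smaller than that of partner A, 25.7 kcal/mol. The 25.7 kcal/mol of electronic energy to distort partner A, the 7.9 kcal/mol of electronic energy to distort partner B and the electronic interaction energy of -19.1 kcal/mol between them add up to the barrier of 14.5 kcal/mol in electronic energy above the separated molecules at B3LYP-D3(BJ)/def2-SVP in the gas phase. The step as a whole carries a reaction energy that comes to -15.2 kcal/mol between the minima at the two ends of the path, in free energy (low modes after Grimme, 1 M) at B3LYP-D3(BJ)/def2-TZVP//B3LYP-D3(BJ)/def2-SVP in the gas phase. How high is the climb that the question asks for? The calculation arrives at a barrier that comes to 25.3 kcal/mol above the complex of the two partners, in free energy (low modes after Grimme, 1 M) at B3LYP-D3(BJ)/def2-TZVP//B3LYP-D3(BJ)/def2-SVP in the gas phase. The blind forecast of 17.0 kcal/mol for the barrier in free energy (low modes after Grimme, 1 M) above the complex of the two partners at B3LYP-D3(BJ)/def2-TZVP//B3LYP-D3(BJ)/def2-SVP in the gas phase came out 8.3 kcal/mol too low.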